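Reading the drawing first. In the pyrone `CO[c:1]1[cH:2][cH:5]c(=O)o[cH:7]1` the ring oxygen sits on C7, the methoxy group on its neighbour C1, and the lactone carbonyl carbon next to C5. In `C[C:4]#[CH:9]` the methyl group sits on C4 and C9 carries a hydrogen. The step as drawn is `CO[c:1]1[cH:2][cH:5]c(=O)o[cH:7]1.C[C:4]#[CH:9]>>CO[C:1]1=[CH:2][C@@H:5]2C(=O)O[C@H:7]1[C:4](C)=[CH:9]2`. As drawn, from left to right, this step is a Diels-Alder reaction of a 2-pyrone with an alkyne. Two bonds form, C5-C9 and C7-C4. C2-C1 rises to a double bond, while C5-C2 and C1-C7 drop to single bonds. C9-C4, a triple bond on the left, is drawn double on the right.

How high is the climb? The forecaster reasoned that the pyrone would give up its delocalization in this step, so the barrier should stand above that of a simple open-chain diene. It thought the methoxy group on C1 would help a little against an unactivated partner. It reasoned that an alkyne should give a somewhat higher barrier than the matching alkene. Turning to the reaction energy, the forecaster reasoned that converting pi bonds into two new sigma bonds would release energy, while the lost delocalization and the bridged bicycle would eat into that gain.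

Now the calculation: what follows is electronic energy at ωB97M-V/def2-TZVP on geometries from B3LYP-D3(BJ)/def2-SVP in the gas phase wherever nothing else is named, with each barrier counted from the separated molecules. The saddle point stands at a 23.3 kcal/mol barrier in electronic energy above the separated molecules at ωB97M-V/def2-TZVP//B3LYP-D3(BJ)/def2-SVP in the gas phase. The blind forecast of 28.0 kcal/mol for the barrier in electronic energy above the separated molecules at ωB97M-V/def2-TZVP//B3LYP-D3(BJ)/def2-SVP in the gas phase was 4.7 kcal/mol too high.

On to the other kinds of energy, one at a time. Zero-point energy is the vibrational energy a molecule keeps even in its lowest vibrational state. With that term in the count, the saddle point sits at a 24.3 kcal/mol barrier in electronic energy with zero-point energy above the separated molecules at ωB97M-V/def2-TZVP//B3LYP-D3(BJ)/def2-SVP in the gas phase. Then comes a 23.7 kcal/mol barrier in enthalpy above the separated molecules at ωB97M-V/def2-TZVP//B3LYP-D3(BJ)/def2-SVP in the gas phase. The free-energy entry comes out as a 36.2 kcal/mol barrier in free energy (low modes after Grimme, 1 atm) above the separated molecules at ωB97M-V/def2-TZVP//B3LYP-D3(BJ)/def2-SVP in the gas phase. The standard state is the last switch, and it brings a 34.3 kcal/mol barrier in free energy (low modes after Grimme, 1 M) above the separated molecules at ωB97M-V/def2-TZVP//B3LYP-D3(BJ)/def2-SVP in the gas phase.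

Now the level of theory. Keeping the structures of the saddle point and of the minima on both sides as B3LYP-D3(BJ)/def2-SVP gave them, the barrier in electronic energy above the separated molecules in the gas phase is 19.2 kcal/mol at B3LYP-D3(BJ)/def2-SVP, 22.0 kcal/mol at M06-2X/6-311+G(d,p), 20.8 kcal/mol at M06-2X/6-31G(d), 22.8 kcal/mol at ωB97X-D/def2-SVP and 23.3 kcal/mol at ωB97M-V/def2-TZVP.

Solvent comes last. Going from the gas phase to the SMD (solvation model based on density) continuum model of acetonitrile at B3LYP-D3(BJ)/def2-SVP, in electronic energy, moves the barrier, counted from the separated molecules, by 0.7 kcal/mol, which counts as about the same, and going from the gas phase to the SMD (solvation model based on density) continuum model of toluene at B3LYP-D3(BJ)/def2-SVP, in electronic energy, moves the barrier, counted from the separated molecules, by 0.6 kcal/mol, which counts as about the same.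

Where does the step lead? The path has a reaction energy of -42.7 kcal/mol in electronic energy between the minima at the two ends of the path at ωB97M-V/def2-TZVP//B3LYP-D3(BJ)/def2-SVP in the gas phase. The two sides have a reaction energy of -44.0 kcal/mol in electronic energy between the separate, relaxed molecules of the two sides at ωB97M-V/def2-TZVP//B3LYP-D3(BJ)/def2-SVP in the gas phase. The blind forecast of -20.0 kcal/mol for the reaction energy in electronic energy between the separate, relaxed molecules of the two sides at ωB97M-V/def2-TZVP//B3LYP-D3(BJ)/def2-SVP in the gas phase was 24.0 kcal/mol too high.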